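Start with the bonds, and keep the drawing in front of you: in `C[C+]([CH:5]=[CH2:1])/[CH:8]=[CH:2]/C(F)(F)F>>CC1=[CH:8][C@H:2](C(F)(F)F)[CH2:1][CH+:5]1`, C1-C2 has to form, and that is the one new bond. Nothing has to break outright. C1-C5 drops to a single bond, and C8-C2 drops to a single bond as well. The step drawn here, read from left to right, is a 4 pi electrocyclic ring closure of a pentadienyl cation.

What sits on these atoms? C1 is a methylene end, and C2 carries the trifluoromethyl group. The formal cation stands on the carbon with the methyl group, between C5 and C8. The product is a five-membered ring. Its formal charge is drawn on C5, and C8 is now double-bonded to the methyl-bearing carbon.

So what do you need to ask? How close are C1 and C2 at the saddle point? How far have the two double bonds gone by then? Do the two ends of the chain pick up charge as they meet? How high is the climb, and where does it end?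

Start with the distance. The optimised structures have C1-C2 at 2.22 Å at the transition state, against C1-C2 at 1.53 Å at the product end of the path. Now a note for the next numbers: the bond orders are of Wiberg's kind, in the IAO basis and the charges are IAO charges, at B3LYP-D3(BJ)/def2-SVP. How far has the new bond come? C1-C2 has made 32% of its change in bond order at the transition state, and the calculation has C1-C2 with a bond order of 0.37. The two old double bonds show C1-C5 with a bond order of 1.46 and C8-C2 with a bond order of 1.46. So where on the path are you? The transition state is early. Is there a stop along the way? The path has a single stage.

And the charge? Compare a charge of -0.12 e on C1 at the reactant end of the path with a charge of -0.15 e on C1 at the transition state. Then compare a charge of -0.06 e on C2 at the reactant end of the path with a charge of -0.08 e on C2 at the transition state.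

Now the energy. Keep in mind that what follows is electronic energy at ωB97X-D/def2-TZVP on geometries from B3LYP-D3(BJ)/def2-SVP in the gas phase wherever nothing else is named, with each barrier counted from the minimum at the reactant end of the path. How high is the climb? The calculation gives an 8.9 kcal/mol barrier in electronic energy above the minimum at the reactant end of the path at ωB97X-D/def2-TZVP//B3LYP-D3(BJ)/def2-SVP in the gas phase. And where does the step end? It comes out with a reaction energy of -22.1 kcal/mol in electronic energy between the minima at the two ends of the path at ωB97X-D/def2-TZVP//B3LYP-D3(BJ)/def2-SVP in the gas phase.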